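Looking at `[H]/[N:8]=[C:1](\C)[CH:2](C)[CH:9](N)[NH2:3]`, the forecaster pictured a closed loop right away. The atoms H3, N3, C9, C2, C1 and N8 follow one another in the drawn structure, so the hydrogen on N3 can reach the imine nitrogen N8 through a ring of six atoms. With labels the step is `[H]/[N:8]=[C:1](\C)[CH:2](C)[CH:9](N)[NH2:3]>>C/[C:1]([NH2:8])=[CH:2]\C.[H]/[N:3]=[CH:9]/N`. What has to happen can be read off the drawing. N8-H3 forms. H3-N3 breaks. C2-C9 breaks. The double bond drawn between C1 and N8 ends up between C1 and C2, and C9 ends up doubly bound to N3. Two fragments come out: `C/[CH:2]=[C:1](\C)[NH2:8]`, which carries the amino group on C1, and `[H]/[N:3]=[CH:9]/N`, which keeps the second amino group on C9.

Notes on how the forecast went from there. The forecaster reasoned that all of this would happen in one cyclic pass with no intermediate. It thought the bond from nitrogen to hydrogen should stretch more willingly than one from carbon to hydrogen would. It reasoned that the lone pair on the imine nitrogen should take up the hydrogen readily. The forecaster argued that the second amino group on C9 would stabilise the developing double bond there, and that the alkyl groups on C1 and C2 would stabilise the new alkene. The forecaster concluded that the barrier should lie well below that of an all-carbon relative of this fragmentation. For the geometry, it expected the carbon-carbon bond to be stretched a good deal but not yet gone, and it expected the hydrogen to be roughly midway in transit. The forecaster assumed that the bond orders around the ring would be about halfway changed, so it guessed a central transition state.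

Now the calculation, geometry before energy. The hydrogen starts with H3-N3 measuring 1.02 Å at the reactant end of the path. At the saddle point the optimised structure has N8-H3 measuring 1.38 Å at the transition state and H3-N3 measuring 1.21 Å. On the new bond to nitrogen: the forecast of 1.35 Å for N8-H3 is 0.03 Å shorter than the calculated value and counts as a hit. For my own reference, the finished bond has N8-H3 measuring 1.03 Å at the product end of the path.

The carbon-carbon bond is next. It begins with C2-C9 measuring 1.58 Å at the reactant end of the path, and at the top of the path I find C2-C9 measuring 2.29 Å at the transition state. The forecast of 2.15 Å for C2-C9 is 0.14 Å shorter than the calculated value and counts as a hit.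

Then how far each bond has come. A convention to keep in mind: by bond order is meant the Wiberg bond order in the IAO basis, by charge the IAO charge, at B3LYP-D3(BJ)/def2-SVP. For the hydrogen transfer, N8-H3 has covered 42% of the way to its product bond order at the transition state, and H3-N3 has covered 43% of the way to its product bond order. For the bond between the two fragments, C2-C9 has covered 66% of the way to its product bond order. Over the ring, the three forming and breaking bonds have made 51% of their change in bond order on average. The three bonds that only change order show a bond order of 1.38 for C9-N3, a bond order of 1.39 for C1-C2 and a bond order of 1.45 for C1-N8. Where the saddle point sits on the path is the question here, and the blind forecast that the transition state would be central holds: the saddle point is central.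

Charges, reactant next to saddle point, for the carbon that gives up its bond: -0.15 e on C2 at the reactant end of the path, then -0.25 e on C2 at the transition state. The travelling hydrogen carries 0.24 e on H3 at the reactant end of the path and 0.24 e on H3 at the transition state.

Energies come at the end. Convention for these notes: the level is ωB97M-V/def2-TZVP//B3LYP-D3(BJ)/def2-SVP in the gas phase and the energies are given in electronic energy, unless something else is named; a barrier is counted from the minimum at the reactant end of the path. The two ends of the path are separated by a 0.7 kcal/mol reaction energy in electronic energy between the minima at the two ends of the path at ωB97M-V/def2-TZVP//B3LYP-D3(BJ)/def2-SVP in the gas phase. Two other functionals on the same geometries, worth keeping beside the main number: a 25.0 kcal/mol barrier in electronic energy above the minimum at the reactant end of the path at B3LYP-D3(BJ)/def2-SVP in the gas phase, and a 31.8 kcal/mol barrier in electronic energy above the minimum at the reactant end of the path at M06-2X/def2-TZVP//B3LYP-D3(BJ)/def2-SVP in the gas phase. The climb to the six-membered saddle point comes out as a 34.0 kcal/mol barrier in electronic energy above the minimum at the reactant end of the path at ωB97M-V/def2-TZVP//B3LYP-D3(BJ)/def2-SVP in the gas phase. Set against that value, the blind forecast of 36.0 kcal/mol for the barrier in electronic energy above the minimum at the reactant end of the path at ωB97M-V/def2-TZVP//B3LYP-D3(BJ)/def2-SVP in the gas phase lies 2.0 kcal/mol over the calculated value and counts as a hit.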